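Student: When somebody quotes the barrier of this rearrangement, which number do they mean?

Tutor: Begin with the ring of atoms in which the bonds change. In `FC(F)(F)C(F)(F)[C:6]([CH2:4][O:8][CH:2]=[CH2:7])=[CH2:3]` the chain runs C7, C2, O8, C4, C6, C3: a vinyl group on oxygen, a methylene carbon, then an alkene whose inner carbon C6 carries the pentafluoroethyl group. At the saddle point these six reacting atoms close into a ring of chair shape. C7-C3 forms and O8-C4 breaks. Around them, C2-O8 rises to a double bond, C4-C6 rises to a double bond, C7-C2 drops to a single bond, and C6-C3 drops to a single bond. The outcome is the aldehyde `[CH2:4]=[C:6]([CH2:3][CH2:7][CH:2]=[O:8])C(F)(F)C(F)(F)F`, with the fluorinated group still on C6.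

That is one saddle point and one set of bond changes. How high does it lie, and counted from where? A convention has to be fixed before any energy is named: what follows is electronic energy at ωB97M-V/def2-TZVP on geometries from B3LYP-D3(BJ)/def2-SVP in the gas phase wherever nothing else is named, with each barrier counted from the reactant at its lowest located minimum. With that settled, the calculation finds a 31.0 kcal/mol barrier in electronic energy above the reactant at its lowest located minimum at ωB97M-V/def2-TZVP//B3LYP-D3(BJ)/def2-SVP in the gas phase.

Now the starting point of the count. The reactant is a flexible chain, and the path traced back from the saddle point ends in a minimum of its own. Counted from there, the same saddle point has a 27.6 kcal/mol barrier in electronic energy above the minimum at the reactant end of the path at ωB97M-V/def2-TZVP//B3LYP-D3(BJ)/def2-SVP in the gas phase. Both figures describe one and the same structure at the top; they differ in what is taken as zero.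

What happens when the geometries are kept and only the level of theory is exchanged? Side by side, on the geometries optimised at B3LYP-D3(BJ)/def2-SVP, the saddle point's and those of the minima on both sides, the barrier in electronic energy above the reactant at its lowest located minimum in the gas phase comes to 26.9 kcal/mol at B3LYP-D3(BJ)/def2-SVP, 24.6 kcal/mol at B3LYP-D3(BJ)/6-31G(d), 25.9 kcal/mol at B3LYP-D3(BJ)/def2-TZVP and 31.0 kcal/mol at ωB97M-V/def2-TZVP. Set against the level of the geometries themselves, in electronic energy in the gas phase, the change from B3LYP-D3(BJ)/def2-SVP to B3LYP-D3(BJ)/6-31G(d)//B3LYP-D3(BJ)/def2-SVP lowers the barrier, counted from the reactant at its lowest located minimum, by 2.4 kcal/mol.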